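Two bonds are at stake in `C[S:1][O:8][CH2:3][C:4]#[C:2]c1cccc(F)c1>>C[S@@:1](=[O:8])[C:2](c1cccc(F)c1)=[C:4]=[CH2:3]`: C2-S1 has to form, and C3-O8 has to break.

As drawn, from left to right, this step is a [2,3]-sigmatropic rearrangement of a propargylic sulfenate to an allenyl sulfoxide.

What do the drawn structures say about the atoms between those two bonds? In the reactant, S1 carries the methyl group and O8. O8 is joined to the methylene carbon C3, C3 is joined to C4, and C4 is tied by a triple bond to C2, which bears the fluorophenyl ring. In the product, S1 is bonded to C2 and keeps its methyl group. O8-S1 rises to a double bond, and C4-C3 rises to a double bond. C2-C4 drops to a double bond, so the chain C2, C4, C3 ends as an allene.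

On which structures do the energies rest? The saddle point and the minima on both sides were optimised at B3LYP-D3(BJ)/def2-SVP. At that saddle point, the reacting atoms S1, O8, C3, C4 and C2 form a ring of five atoms. Every other level here is a single point on those geometries.

How high is the saddle point, and where does the product lie? Unless something else is named, an energy here is an electronic energy at B3LYP-D3(BJ)/def2-SVP in the gas phase and a barrier is counted from the reactant at its lowest located minimum. For this step the calculation finds a 21.5 kcal/mol barrier in electronic energy above the reactant at its lowest located minimum at B3LYP-D3(BJ)/def2-SVP in the gas phase. The same calculation shows a reaction energy of 6.4 kcal/mol in electronic energy between the reactant and the product, each at its lowest located minimum at B3LYP-D3(BJ)/def2-SVP in the gas phase.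

What do these two quantities come to at M06-2X/6-31G(d), with the structures left as they are? This single point yields a 27.9 kcal/mol barrier in electronic energy above the reactant at its lowest located minimum at M06-2X/6-31G(d)//B3LYP-D3(BJ)/def2-SVP in the gas phase. For the two ends of the step it yields a reaction energy of 9.5 kcal/mol in electronic energy between the reactant and the product, each at its lowest located minimum at M06-2X/6-31G(d)//B3LYP-D3(BJ)/def2-SVP in the gas phase. Going from B3LYP-D3(BJ)/def2-SVP to M06-2X/6-31G(d)//B3LYP-D3(BJ)/def2-SVP, in electronic energy in the gas phase, raises the barrier, counted from the reactant at its lowest located minimum, by 6.4 kcal/mol.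

One question remains open: what does ωB97X-D/def2-SVP give on those same structures? Here the saddle point stands at a 27.7 kcal/mol barrier in electronic energy above the reactant at its lowest located minimum at ωB97X-D/def2-SVP//B3LYP-D3(BJ)/def2-SVP in the gas phase. The two ends of the step are separated by a reaction energy of 8.5 kcal/mol in electronic energy between the reactant and the product, each at its lowest located minimum at ωB97X-D/def2-SVP//B3LYP-D3(BJ)/def2-SVP in the gas phase. Going from B3LYP-D3(BJ)/def2-SVP to ωB97X-D/def2-SVP//B3LYP-D3(BJ)/def2-SVP, in electronic energy in the gas phase, raises the barrier, counted from the reactant at its lowest located minimum, by 6.2 kcal/mol. Outside that comparison, ωB97M-V/def2-TZVP, which benchmarks usually find more accurate, gives this step a barrier of 22.1 kcal/mol and a reaction energy of -2.5 kcal/mol on the same geometries. Whether the step is uphill or downhill therefore depends on the level.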